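`[CH2:7]=[N+:2]=[N-:4].FC(F)[C:5]#[CH:1]>>FC(F)[C:5]1=[CH:1][N:4]=[N:2][CH2:7]1`

`CC(C)(C)[CH:7]=[N+:2]=[N-:4].FC(F)[C:5]#[CH:1]>>CC(C)(C)[C@H:7]1[N:2]=[N:4][CH:1]=[C:5]1C(F)F`

Taken from left to right as drawn, each of the two reactions is a 1,3-dipolar cycloaddition of a diazo compound to an alkyne.

One group is all that separates the two drawings: where the hydrogen member has a hydrogen on C7, the tert-butyl member has a tert-butyl group. On the left-hand side of each reaction stand two molecules. One is the diazo compound, a chain of C7, N2 and N4 with a formal plus charge on N2 and a formal minus charge on N4. The other is a terminal alkyne, C5 triple-bonded to C1, with a difluoromethyl group on C5. On the right-hand side stands one molecule, a five-membered ring of C7, N2, N4, C1 and C5. Two new bonds close this ring in both members: C7-C5 and N4-C1. The bond C7-N2 drops to a single bond, and C5-C1 drops to a double bond. The formal charges on N2 and N4 are gone. The changed group sits directly on an atom whose bonds change, C7, on both sides: on the left at the carbon end of the diazo chain, on the right on the ring carbon between N2 and C5.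

Right-hand side less left-hand side, taken between the separate, relaxed molecules of the two sides: that is either member's reaction energy; the level B3LYP-D3(BJ)/def2-SVP and electronic energy are common to the four reaction energies; the structures of reactants and products were optimised once, in the gas phase, and both media use them; which member has the lower, that is the more negative, reaction energy is said only for differences above 1.0 kcal/mol. The hydrogen member's reaction energy in the gas phase amounts to -58.7 kcal/mol, the tert-butyl member's to -62.1 kcal/mol, so that the tert-butyl member lies 3.4 kcal/mol lower. In a conductor-like polarizable continuum model of toluene the hydrogen member shows a reaction energy of -59.5 kcal/mol, the tert-butyl member one of -62.3 kcal/mol: the tert-butyl member is lower in reaction energy by 2.8 kcal/mol. On paper, the tert-butyl member's reaction forwards and the hydrogen member's backwards add up to an exchange, whose energy is the tert-butyl member's reaction energy less the hydrogen member's. The shifts from the gas phase to the conductor-like model of toluene are -0.8 kcal/mol (the hydrogen member) and -0.2 kcal/mol (the tert-butyl member); the difference between the two changes by 0.6 kcal/mol, from -3.4 kcal/mol to -2.8 kcal/mol. From 491 reactions of this class 566 pairs were formed and counted: by size, reaction energies shift by 0.5 kcal/mol in the median and differences change by 0.3 kcal/mol; eight in ten differences change by no more than 0.8 kcal/mol; ranking is possible in the gas phase for 448 pairs: in the conductor-like model of toluene the ranking comes out the same in 416, opposite in none, too close to call in 32; the pairs counted for the class include this pair. For one more pair from the class, the difference in the conductor-like model of toluene can be put equal to the one in the gas phase, a rule that is off by 0.8 kcal/mol or less eight times out of ten; the lower member stays the lower in 416 of 448 pairs that can be ranked; one reaction energy alone shifts by 0.5 kcal/mol in the median, more than the 0.3 kcal/mol of a difference but short of double; what is measured is the change of medium, not the error of the continuum model. Carried over unchanged, this pair's difference would be off by 0.6 kcal/mol, within the 0.8 kcal/mol allowed; in the gas phase as in the conductor-like model of toluene, the lower reaction energy belongs to the tert-butyl member.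

How often such an estimate holds was counted on some computed cases of the class; for further cases it may hold less often.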